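`CO[C:9](=O)[C@@:2]1(C)[CH:3]=[CH:4][CH:5]=[C:1]1OC(C)C>>CO[C:9](=O)[C@@H:3]1[C:2](C)=[C:1](OC(C)C)[CH:5]=[CH:4]1`

`CO[C:9](=O)[C@:2]1(C)[CH:3]=[CH:4][CH:5]=[C:1]1COC(C)=O>>CO[C:9](=O)[C@H:3]1[C:2](C)=[C:1](COC(C)=O)[CH:5]=[CH:4]1`

The two reactions shown share their class: either one, taken from left to right as drawn, is a [1,5]-sigmatropic shift of an acyl group around a cyclopentadiene ring.

Both reactions, the isopropoxy member and the acetoxymethyl member, have on each side a cyclopentadiene ring of five carbon atoms that carries a methyl group and a methyl ester group. On the left-hand side of each reaction, C2 is the saturated ring carbon, and it bears the methyl group and the ester group, whose carbonyl carbon is C9. On the right-hand side, the ester group stands on C3, which also bears a hydrogen, and the methyl group stands on C2, now a doubly bonded ring carbon. For both members, C9-C3 forms and C9-C2 breaks. In the ring, C2-C1 and C4-C5 each rise to a double bond, while C3-C4 and C5-C1 each drop to a single bond. The one group that is changed stands on C1 on both sides: the isopropoxy member has an isopropoxy group there, bound through its oxygen, and the acetoxymethyl member has an acetoxymethyl group, bound through its methylene carbon. This group therefore stands on an atom whose ring bonds change. On the left-hand side, C1 is next to C2, the ring atom that holds C9. On the right-hand side, C1 is two ring bonds away from C3, the ring atom that holds C9.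

Reaction energies are ranked with their signs, the more negative being the lower, and not ranked at 1.0 kcal/mol or less apart; both reaction energies are defined alike: the difference between the reactant and the product, each at its lowest located minimum, with the left-hand side subtracted; what is compared throughout is the electronic reaction energy in the gas phase; at neither level is a structure relaxed again: reactants and products stand as optimised at B3LYP-D3(BJ)/def2-SVP. At B3LYP/def2-SVP the isopropoxy member shows a reaction energy of -0.9 kcal/mol, the acetoxymethyl member one of -3.1 kcal/mol; the two differ by 2.2 kcal/mol, with the acetoxymethyl member the lower. The isopropoxy member has a reaction energy of -0.2 kcal/mol at B3LYP-D3(BJ)/def2-SVP, the acetoxymethyl member one of 0.5 kcal/mol, 0.7 kcal/mol from each other: no lower member is named. The difference, the acetoxymethyl member's reaction energy less the isopropoxy member's, is itself a reaction energy: that of a formal exchange, the acetoxymethyl member's reaction run forwards and the isopropoxy member's run backwards. On going from B3LYP/def2-SVP to B3LYP-D3(BJ)/def2-SVP the reaction energy of the isopropoxy member shifts by +0.7 kcal/mol, the one of the acetoxymethyl member by +3.6 kcal/mol; the difference between the two changes by 2.9 kcal/mol, from -2.2 kcal/mol to +0.7 kcal/mol. The count for this class covers 155 pairs built from 129 reactions: signs aside, the median is 0.9 kcal/mol for a reaction energy's shift and 0.3 kcal/mol for a difference's change, and 0.8 kcal/mol bounds the change in eight pairs out of ten; a lower member is named at B3LYP/def2-SVP in 77 pairs; at B3LYP-D3(BJ)/def2-SVP that member stays lower in 66, gives way in none, and the call is too close in 11; that count includes this pair. If a further pair from the class is to be judged, the difference at B3LYP/def2-SVP serves as the estimate at B3LYP-D3(BJ)/def2-SVP, to within 0.8 kcal/mol eight times out of ten; in 66 of the 77 ranked pairs the lower member stays the same; the 0.3 kcal/mol of a difference compares with 0.9 kcal/mol for a reaction energy on its own: at least double; the accuracy of either level is not what these counts test. This pair: a change of 2.9 kcal/mol in the difference, outside the 0.8 kcal/mol that covers eight pairs in ten; and a ranking is possible at B3LYP/def2-SVP (the acetoxymethyl member lower) but not at B3LYP-D3(BJ)/def2-SVP.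

How often such an estimate holds was counted on some computed cases of the class; for further cases it may hold less often.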